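Start with the groups that sit on the reacting atoms in this drawing: `[CH3:9][OH:1].COC[N:8]=[CH2:3]>>[CH2:9]=[O:1].COC[NH:8][CH3:3]`. The step drawn here, read from left to right, is an uncatalysed transfer of two hydrogens from an alcohol to an imine. What stands on the left? Methanol is one molecule: its carbon C9 carries H9 and two other hydrogens, and its oxygen O1 carries H1. The other is an imine with a methylene end at C3. Beyond N8, that carbon carries only its two hydrogens, and N8 bears the methoxymethyl group, whose own methylene carbon stands next to N8 and carries the ether oxygen. What stands on the right? You find formaldehyde, and an amine in which N8 carries the former H1, the methoxymethyl group and a methyl group, C3. Which bonds are gone, and which are new? H9 passes from C9 to C3: H9-C9 breaks and H9-C3 forms. H1 passes from O1 to N8: O1-H1 breaks and H1-N8 forms. C9-O1 rises to a double bond, and C3-N8 drops to a single bond. Reaction energies are differences between the separate, relaxed molecules of the two sides; the energies are electronic, in the gas phase; the geometries come from B3LYP-D3(BJ)/def2-SVP and stay the same at both levels. This step's reaction energy is -2.8 kcal/mol at M06-2X/def2-TZVP and -4.2 kcal/mol at ωB97M-V/def2-TZVP, a shift of -1.4 kcal/mol. In this class, with 168 steps counted, the same change of level shifts the reaction energy by -1.2 kcal/mol in the median, by -1.6 kcal/mol to -0.9 kcal/mol in eight of ten; this step, one of those counted, lies inside that span. Given a further step of the class, take 1.2 kcal/mol off the value at M06-2X/def2-TZVP, and the result estimates that step's reaction energy at ωB97M-V/def2-TZVP; 0.4 kcal/mol is the margin, as far as that span reaches from the median; the margin tells how well the one level can stand in for the other in this class, not how accurate either is. For this step the rule yields -2.8 kcal/mol less 1.2 kcal/mol, that is -4.0 kcal/mol, where ωB97M-V/def2-TZVP gives -4.2 kcal/mol; the difference, 0.2 kcal/mol, is inside the margin.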